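Question: for the rearrangement `N[C:4]1=[CH:3]O[CH2:5][CH2:7][NH:1]1>>N/[C:4]([C@@H:3]1O[CH2:5]1)=[NH+:1]/[CH2-:7]`, describe the step from its structures and state how high its barrier comes out at each of the levels applied to it.

Answer. The reactant `N[C:4]1=[CH:3]O[CH2:5][CH2:7][NH:1]1` is a six-membered ring. C4 carries an amino group outside the ring, is double-bonded to C3 and is single-bonded to the ring nitrogen N1, which bears one hydrogen. C3 has one hydrogen and is bonded to the ring oxygen. That oxygen is bonded to the methylene carbon C5, C5 to the methylene carbon C7, and C7 to N1. In the product `N/[C:4]([C@@H:3]1O[CH2:5]1)=[NH+:1]/[CH2-:7]` the six-membered ring is gone. C3, the oxygen and C5 make up a three-membered ring that hangs on C4. C4 keeps its amino group and is now drawn with a double bond to N1, which bears a formal positive charge. C7 remains attached to N1 alone, as a methylene end with a formal negative charge.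

Two bonds as drawn account for this change of skeleton. C5-C3 forms, which closes the small ring. C5-C7 breaks, which opens the large ring and leaves C7 on nitrogen. C4-C3 drops to a single bond.

A neutral ring thus turns into an open chain with separated formal charges and a three-membered ring. How high is the barrier of such a step, what does the product cost against the reactant, and how far do these values differ from one level to the next?

The convention comes before any energy: the level is B3LYP-D3(BJ)/def2-SVP in the gas phase and the energies are given in electronic energy, unless something else is named; a barrier is counted from the minimum at the reactant end of the path. The saddle point and the minima on both sides were optimised at that level, and every other level is a single point on those geometries.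

For the climb from the reactant, the barrier in electronic energy above the minimum at the reactant end of the path in the gas phase, always with the saddle point and the minima on both sides as optimised at B3LYP-D3(BJ)/def2-SVP, comes to 87.0 kcal/mol at B3LYP-D3(BJ)/def2-SVP, 86.4 kcal/mol at B3LYP/def2-SVP, 90.2 kcal/mol at M06-2X/def2-TZVP and 91.9 kcal/mol at ωB97M-V/def2-TZVP.

Next come the reaction energies, in the same order of levels. The geometry's own level yields a reaction energy in electronic energy between the minima at the two ends of the path at B3LYP-D3(BJ)/def2-SVP in the gas phase that comes to 56.5 kcal/mol. The next level has a reaction energy in electronic energy between the minima at the two ends of the path at B3LYP/def2-SVP//B3LYP-D3(BJ)/def2-SVP in the gas phase that comes to 55.7 kcal/mol. The third level returns a reaction energy in electronic energy between the minima at the two ends of the path at M06-2X/def2-TZVP//B3LYP-D3(BJ)/def2-SVP in the gas phase that comes to 58.2 kcal/mol. The fourth arrives at a reaction energy in electronic energy between the minima at the two ends of the path at ωB97M-V/def2-TZVP//B3LYP-D3(BJ)/def2-SVP in the gas phase that comes to 60.9 kcal/mol.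

What remains are the shifts of the barrier, level by level. Set against B3LYP-D3(BJ)/def2-SVP, B3LYP/def2-SVP//B3LYP-D3(BJ)/def2-SVP moves the barrier, counted from the minimum at the reactant end of the path, by 0.5 kcal/mol, which counts as about the same, both in electronic energy in the gas phase. Set against B3LYP-D3(BJ)/def2-SVP, M06-2X/def2-TZVP//B3LYP-D3(BJ)/def2-SVP raises the barrier, counted from the minimum at the reactant end of the path, by 3.2 kcal/mol, both in electronic energy in the gas phase. Set against B3LYP-D3(BJ)/def2-SVP, ωB97M-V/def2-TZVP//B3LYP-D3(BJ)/def2-SVP raises the barrier, counted from the minimum at the reactant end of the path, by 5.0 kcal/mol, both in electronic energy in the gas phase.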